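In `CC(=O)[C:2]#[N+:6][S-:5].CC(C)(C)[C:3]#[CH:8]>>CC(=O)[c:2]1[n:6][s:5][c:3](C(C)(C)C)[cH:8]1`, the bonds that have to be made are C2-C8 and S5-C3.

As drawn, from left to right, this step is a 1,3-dipolar cycloaddition of a nitrile sulfide to an alkyne.

On the left stands `CC(=O)[C:2]#[N+:6][S-:5]`, acetyl nitrile sulfide, a chain of C2, N6 and S5. C2 is triply bonded to N6, and the acetyl group sits on C2. N6 carries a formal positive charge and S5 a formal negative charge, and S5 bears no further substituent. Its partner, `[CH:8]#[C:3]C(C)(C)C`, is tert-butylacetylene, a terminal alkyne whose triple bond joins C3 to C8. C3 carries the tert-butyl group and C8 carries the hydrogen.

On the right stands one molecule, `CC(=O)[c:2]1[cH:8][c:3](C(C)(C)C)[s:5][n:6]1`, an isothiazole with an acetyl group and a tert-butyl group on its ring. The ring has five members: C2, N6, S5, C3 and C8. The new bond C2-C8 joins the acetyl-bearing carbon of the chain to the hydrogen-bearing carbon of the alkyne. The new bond S5-C3 joins the sulfur to the tert-butyl-bearing carbon. No drawn bond is severed outright. In a Kekulé drawing of the ring, C2-N6 drops to a double bond, and C8-C3 drops to a double bond as well. The formal charges on N6 and S5 are absent from the product.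

Both reaction energies are taken between the separate, relaxed molecules of the two sides, the reactant side's energy being taken off the product side's; a single level serves throughout, B3LYP-D3(BJ)/def2-SVP in the gas phase, for geometries and harmonic frequencies too; in this class two molecules become one. A correction of +4.5 kcal/mol leads from this step's reaction energy of -87.5 kcal/mol in electronic energy to -83.0 kcal/mol with zero-point energy. The correction is a change in zero-point energy, the energy that every vibration keeps even at absolute zero: one molecule made from two has more vibrations than the two had together. Whatever the class, over 22,029 computed steps in which two molecules become one, the largest with 28 non-hydrogen atoms, +4.5 kcal/mol is the median correction, and from +3.4 kcal/mol to +5.6 kcal/mol lie four in five; a step of an unknown class can go by this: add 4.5 kcal/mol to its electronic reaction energy, give or take 1.1 kcal/mol. That margin comes from the classes counted, most of them cycloadditions, and holds less often outside them. In this one class 396 steps are counted: median correction +4.1 kcal/mol, four fifths of them between +3.6 kcal/mol and +4.8 kcal/mol; this step's own correction lies inside that range. To estimate the reaction energy with zero-point energy of a further step of this class, add 4.1 kcal/mol to its electronic reaction energy and allow 0.7 kcal/mol, as far as that range reaches from the median; a margin here is on the correction alone, not on the reaction energy's own accuracy. For this step the coarser estimate, -83.0 kcal/mol, meets the computed value to the tenth. With the class's median instead, -87.5 kcal/mol plus 4.1 kcal/mol makes -83.4 kcal/mol, 0.4 kcal/mol away from the computed -83.0 kcal/mol, inside the class's margin of 0.7 kcal/mol; here the coarser rule comes nearer.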